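The forecaster reasoned from `FC(F)c1cn[c:5]([N:8]=[N+:3]=[N-:1])[n:7]c1>>FC(F)c1cn[c:5]2[n:8][n:3][n:1][n:7]2c1` that an azide on a pyrimidine carbon would swing over onto the ring nitrogen beside it. The step drawn here, read from left to right, is an azide-tetrazole ring closure. On the drawing, C5 carries the chain N8, N3, N1, with N1 at the free end. C5 is also bonded to N7, so N7 and N1 are the atoms that can meet. The new bond is N7-N1. The product carries a five-membered ring fused to the six-membered ring of the starting material. The difluoromethyl group stands on the ring carbon across from C5.

How high should that climb be? The forecaster reasoned that the azide would have to bend out of its straight line and that the pyrimidine ring would give up some of its stability on the way. Both should cost energy. Against that, the forming tetrazole ring and a chain already held close to N7 should make the closure easier. The forecaster judged that the difluoromethyl group would pull electrons away and make N7 a weaker attacker. That group should also make the closed product a little less favourable, so the barrier should come out somewhat raised.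

The forecaster pictured N7-N1 at the transition state as stretched beyond its final length but much closer than the contact in the open azide. It expected the azide to be only partly bent and the new ring to be unfinished at that point. The transition state should therefore lie near the middle of the path.

Now to the calculation. Followed from the open azide to the closed ring, the path has a single stage. Energies are given in enthalpy at ωB97M-V/def2-TZVP//B3LYP-D3(BJ)/def2-SVP in the gas phase, unless something else is named, and a barrier is counted from the reactant at its lowest located minimum. Closing the ring costs a barrier of 23.0 kcal/mol in enthalpy above the reactant at its lowest located minimum at ωB97M-V/def2-TZVP//B3LYP-D3(BJ)/def2-SVP in the gas phase. The blind forecast of 22.0 kcal/mol for the barrier in enthalpy above the reactant at its lowest located minimum at ωB97M-V/def2-TZVP//B3LYP-D3(BJ)/def2-SVP in the gas phase came out 1.0 kcal/mol too low, which counts as a hit. For the step as a whole the calculation finds a reaction energy of 1.9 kcal/mol in enthalpy between the separate, relaxed molecules of the two sides at ωB97M-V/def2-TZVP//B3LYP-D3(BJ)/def2-SVP in the gas phase.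

Next comes the new bond. The closed ring has N7-N1 at 1.35 Å at the product end of the path. The optimised transition state has N7-N1 at 1.93 Å at the transition state. The forecast of 1.96 Å for N7-N1 came out 0.03 Å too long, which counts as a hit.

That leaves the atoms that meet and the bonds around them. By bond order is meant the Wiberg bond order in the IAO basis, by charge the IAO charge, at B3LYP-D3(BJ)/def2-SVP. At one end of the new bond, the path begins with N7 with a charge of -0.33 e at the reactant end of the path and passes through N7 with a charge of -0.19 e at the transition state. At the other end it begins with N1 with a charge of -0.11 e at the reactant end of the path and passes through N1 with a charge of -0.05 e at the transition state. The transition state itself carries a bond order of 0.48 for N7-N1, along with a bond order of 1.23 for C5-N8 and a bond order of 2.08 for N3-N1. N7-N1 has covered 39% of the way to its product bond order. As for the look of the transition state, the blind forecast that the transition state would be central does not hold: the transition state is early.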